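Look at `C#C[N:8](C)[CH2:9][NH:4][CH:7]=C` with me and picture somebody who has only the drawings. The forecaster thought at once of a four-centre rearrangement, and it pictured a vinyl group handed from one nitrogen to the other while a small imine splits off. What made it uneasy? The forecaster reasoned that a ring of four reacting atoms would give poor overlap, and it thought that an unsaturated migrating carbon could not easily bond to both nitrogens at once. On those grounds it expected the climb to be costly for a thermal step.

Next it turned to the attacking nitrogen. The forecaster argued that the ethynyl group would draw the lone pair of that nitrogen toward the triple bond, and it judged that the methyl group would offset this only mildly. It therefore expected a weak nucleophile, so the new bond to the vinyl carbon should still be quite long at the saddle point. The forecaster mistakenly thought that the enamine nitrogen's bond to the vinyl carbon would be somewhat weakened from the beginning, though lone-pair conjugation in fact strengthens such a bond, and it expected that bond to be stretched but only partly broken. Where would that put the transition state? The forecaster concluded that the weak nucleophile should push it toward the middle, with partially broken bonds.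

Now read the drawings yourself. The whole step is `C#C[N:8](C)[CH2:9][NH:4][CH:7]=C>>[NH:4]=[CH2:9].C#C[N:8](C)[CH:7]=C`. In the reactant C9 carries both N8 and N4, and N4 carries C7. In the products, `[CH2:9]=[NH:4]` and `C#C[N:8](C)[CH:7]=C`, the picture differs in four places. N8-C7 forms. N4-C7 breaks. C9-N8 breaks. C9-N4 rises to a double bond. The four atoms N8, C9, N4 and C7 make up the ring at the saddle point.

What does that ring look like? The calculation gives 1.63 Å for N8-C7 and 1.96 Å for N4-C7 and 1.59 Å for C9-N8 at the transition state. To go beyond distances you need a convention: charges are IAO charges and bond orders are Wiberg bond orders in the IAO basis, at B3LYP-D3(BJ)/def2-SVP on the data set's geometries. On how far each bond has changed: N8-C7 has made 64% of its change in bond order at the transition state, and N4-C7 has made 56% of its change in bond order. For the third bond, C9-N8 has made 20% of its change in bond order. As a single figure for the ring, on average the three forming and breaking bonds stand at 47% of their change in bond order. The bond that tightens shows a bond order of 1.14 for C9-N4.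

How high is the saddle point? Before any energy, the convention: the level is B3LYP-D3/TZVP in the gas phase and the energies are given in electronic energy, unless something else is named; a barrier is counted from the reactant as the data set optimised it on its own. The RGD1 data set gives the energies, at B3LYP-D3/TZVP; ours, on the set's geometries, are the bond orders and charges, at B3LYP-D3(BJ)/def2-SVP; the set assigned the saddle point to this reaction with a trained classifier, and it reports no path followed from it at a DFT level. The calculation gives a barrier of 84.3 kcal/mol in electronic energy at B3LYP-D3/TZVP in the gas phase (above the reactant as the data set optimised it on its own). Between the two sides it gives an 18.9 kcal/mol reaction energy in electronic energy at B3LYP-D3/TZVP in the gas phase (between the molecules of the two sides, each as the data set optimised it on its own). For the way back it gives a reverse barrier of 65.4 kcal/mol in electronic energy at B3LYP-D3/TZVP in the gas phase (above the separate products, each as the data set optimised it on its own).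

Now take the items one by one. On the look of the saddle point: the blind forecast that the transition state would be central holds: the transition state is central. On the breaking bond: the blind forecast of 1.95 Å for N4-C7 at the transition state was 0.01 Å too short, which counts as a hit. On the forming bond: the forecast of 2.05 Å for N8-C7 was 0.42 Å too long. On the height: the blind forecast of 44.0 kcal/mol for the barrier in electronic energy at B3LYP-D3/TZVP in the gas phase (above the reactant as the data set optimised it on its own) was 40.3 kcal/mol too low.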